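Which bonds have to be made and broken in `c1ccc([C:9]#[N+:6][CH2-:5])cc1.FC[C:4]#[CH:7]>>FC[C:4]1=[CH:7][C:9](c2ccccc2)=[N:6][CH2:5]1`?

As drawn, from left to right, this step is a 1,3-dipolar cycloaddition of a nitrile ylide to an alkyne.

Two bonds form, C9-C7 and C5-C4, and the drawing marks none that breaks. Look at the atoms that carry them. The nitrile ylide `[CH2-:5][N+:6]#[C:9]c1ccccc1` is a chain of three reacting atoms: C9 bears a phenyl ring and is triply bonded to N6, which has a formal positive charge, and N6 is singly bonded to C5, a methylene end with a formal negative charge. The alkyne `[CH:7]#[C:4]CF` has its triple bond between C7 and C4; C7 is the terminal carbon with one hydrogen, and C4 bears a fluoromethyl group. C9 of the ylide bonds to the hydrogen-bearing C7, and the methylene end C5 bonds to C4, the carbon with the fluoromethyl group. The product `FC[C:4]1=[CH:7][C:9](c2ccccc2)=[N:6][CH2:5]1` is a neutral ring of five atoms, in which C7-C4 is a double bond and N6 is doubly bonded to C9.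

As its zero a barrier has the separated molecules; nothing was optimised in a solvent model: the gas-phase geometries are kept, and the energy in such a model is computed on them as they are; all barriers rest on electronic energies from B3LYP-D3(BJ)/def2-SVP. This step's barrier is 2.6 kcal/mol in the gas phase and 3.3 kcal/mol in a conductor-like polarizable continuum model of acetonitrile; the shift with the change of medium is +0.7 kcal/mol. With 305 steps of this class counted, the median shift of the barrier is +1.8 kcal/mol; eight of ten lie between +1.1 kcal/mol and +2.6 kcal/mol; this step is one of the counted; it lies below that span. When a further step of the class is taken up, the barrier in the conductor-like model of acetonitrile is estimated as the one in the gas phase plus 1.8 kcal/mol; the margin on that is 0.8 kcal/mol, the farthest that the span runs from its median; the margin is as wide as the shift scatters in the class and says nothing of a model's accuracy. Worked through for this step, 2.6 kcal/mol plus 1.8 kcal/mol equals 4.4 kcal/mol; in the conductor-like model of acetonitrile the calculation finds 3.3 kcal/mol, so that 1.1 kcal/mol lies between the two, outside the margin; had nothing been added, only 0.7 kcal/mol would lie between the two: this step is served better without the rule.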